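Begin with what stays the same on both sides of the step, the drawing itself: `[n:4]1(-[c:6]2[c:3]([Cl:9])cc(c[cH:8]2)Cl)[n:7]c(c2C(CC([CH2:5][c:2]21)(C)C)=O)C`. No bond forms or breaks: this is the passage of two linked aromatic rings through a common plane. The moving part is N4-C6, the bond from a five-membered ring with the adjacent nitrogens N4 and N7 and a methyl group to a benzene ring with two chlorines, one of them on the carbon opposite C6. A six-membered ring shares an edge with the five-membered ring and carries a ketone and a carbon with two methyl groups. Both energies and geometries come from the neural network potential OrbMol v2. What flanks the moving bond? Around N4-C6, C3 bears a chlorine, C8 bears a hydrogen, C2 belongs to a fused ring and N7 is bare. Which way does the passage go? Going through the plane brings C2 past C8 and N7 past C3. A second flat form, C2 beside C3, was left out.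

The forecaster reasoned that the link between the two rings gained some conjugation from flatness, while crowding on both edges worked against it. On one edge the forecaster saw the ring methylene carrying H5 project toward the aryl ortho position, and on the other saw N7 with nothing but a lone pair, which made this passage the kinder one: little H8 slid past the methylene and the large chlorine past the bare nitrogen. For the start the forecaster pictured a strongly twisted ring, pushed from the plane by the methylene and the chlorine and by the dislike between chlorine and nitrogen lone pairs, yet short of a perpendicular arrangement, as the five-membered ring splayed its substituents outward. In the flat region the forecaster anticipated a moderate clash of H8 with H5 and its partner hydrogen, eased by a slight bending of the bond, and added repulsion between the lone pairs of the chlorine and N7 at a tolerable distance. Regained conjugation, the forecaster supposed, paid back a little of that cost. The ketone and the two methyl groups seemed too remote to matter much. All this pointed the forecaster to a modest barrier.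

Now open the calculation and set it beside that thinking. How high does the passage climb? Gas-phase electronic energy is meant, counted from the starting minimum. The calculation returns a saddle point 12.5 kcal/mol above the start. The path was traced from a single initial conformer. For the barrier the guess stood at 5.0 kcal/mol, 7.5 kcal/mol too low. What does the shape do on the way up and down? The twist of one ring against the other goes from about 70° at the start to 7° at the transition state and to about 65° at the end. The forecast of 65° for the twist at the start was about 5° too narrow. The torsion angle C2-N4-C6-C3 measures 171° in the transition structure. Who meets whom in the passage? On the edge where C2 faces C8, the closest contact at the transition state is H5···H8 at 1.82 Å. Where N7 passes C3, the nearest approach is N7···Cl9 at 2.82 Å. And the bond that carries the motion? N4-C6 reads 1.43 Å at the saddle point, against 1.42 Å at the start and 1.42 Å at the end. The angle N4-C6-C8 keeps the value 119° from start to end. The potential approximates ωB97M-V in def2-TZVPD. Finally, how do the two ends compare? End minus start is 0.1 kcal/mol, too little to call one the lower.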